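`[F:1][C:7][F:9].CC(C)(c1cccc(Cl)c1)[C:3]#[CH:6]`

What changes at which atoms when difluorocarbene meets this alkyne, and how high is the barrier of the step? The alkyne carbon C3 carries a quaternary carbon, and that carbon bears two methyl groups and a chlorophenyl ring. The other alkyne carbon, C6, is the terminal one and carries one hydrogen. C7 carries the two fluorines F1 and F9 and nothing else. The reaction as drawn is `[F:1][C:7][F:9].CC(C)(c1cccc(Cl)c1)[C:3]#[CH:6]>>CC(C)(c1cccc(Cl)c1)[C:3]1=[CH:6][C@@:7]1([F:1])[F:9]`. The step drawn here, read from left to right, is an addition of a singlet carbene to an alkyne (a cyclopropene forms).

The carbene, `[F:1][C:7][F:9]`, is a molecule of three atoms: C7 stands between F1 and F9, with two bonds as drawn and no formal charge. The alkyne, `[CH:6]#[C:3]C(C)(C)c1cccc(Cl)c1`, has its triple bond at the end of the chain. The quaternary carbon stands between C3 and the chlorophenyl ring, so that ring is attached to neither alkyne carbon directly. On the ring, the chlorine stands meta to the carbon that bears the quaternary centre, with one ring carbon between the two. Neither C3 nor C6 bears a heteroatom.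

Two bonds form in this step: C7-C6 and C7-C3. The bond C6-C3, a triple bond in the alkyne, drops to a double bond. The methyl groups, the chlorophenyl ring and its chlorine stand outside the list of bonds that change, and they appear in the product as they appear in the alkyne. The product, `CC(C)([C:3]1=[CH:6][C:7]1([F:1])[F:9])c1cccc(Cl)c1`, holds a new three-membered ring made of C3, C6 and C7, with its double bond between C3 and C6. In that ring C7 now bears both fluorines, C6 its hydrogen, and C3 the quaternary carbon.

In this class two molecules meet at the saddle point; level, geometries and harmonic frequencies: B3LYP-D3(BJ)/def2-SVP; ideal gases, 298.15 K, 1 atm each; barriers count from the separated molecules. Added here are the changes in zero-point energy and thermal enthalpy and the entropy term, which is minus the temperature times the change in entropy. A correction of +11.9 kcal/mol leads from 5.7 kcal/mol in electronic energy to 17.6 kcal/mol in free energy. Two molecules become one unit at the saddle point, so free motion turns into vibration: the entropy term alone comes to +11.6 kcal/mol. In the 35 reactions counted for this class the median correction is +11.8 kcal/mol, four in five from +10.7 kcal/mol to +12.3 kcal/mol; here it lies inside that range. A margin of 1.1 kcal/mol around the electronic barrier plus 11.8 kcal/mol took in at least four in five of these reactions: keep it for a further reaction. 5.7 kcal/mol plus 11.8 kcal/mol makes 17.5 kcal/mol; computed: 17.6 kcal/mol; the gap, 0.1 kcal/mol, lies inside the margin.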